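Start with what sits on the reacting atoms in `COC(=O)C[N+:7](=[CH2:5])[O-:8].FC(F)C[C:3]#[CH:4]>>COC(=O)C[N:7]1[CH2:5][C:3](CC(F)F)=[CH:4][O:8]1`. C5 carries just two hydrogens beside N7. N7 bears a positive charge, and it holds O8, which bears a negative charge, as well as a methylene that leads to the ester group. On the other partner, C4 carries a hydrogen, and C3 carries a methylene that leads to the difluoromethyl end.

As drawn, from left to right, this step is a 1,3-dipolar cycloaddition of a nitrone to an alkyne.

Which bonds change? C5-C3 forms and O8-C4 forms. C5-N7 drops to a single bond, and C3-C4 drops to a double bond. The product `COC(=O)CN1CC(CC(F)F)=CO1` holds a ring of five atoms.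

What would you expect from the structures alone? The forecaster reasoned that the nitrone carbon C5 should be a reactive end. It expected the triple bond to stay close to that of an ordinary terminal alkyne. The forecaster reasoned that joining C5 to the substituted carbon C3 should be harder than the opposite orientation. It expected the barrier to sit somewhat above that of the easiest nitrone-alkyne addition. The forecaster reasoned that two sigma bonds should replace a carbon-carbon pi bond and the carbon-nitrogen pi bond of the nitrone. It expected the loss of charge separation to leave the step strongly downhill.

So how high is the barrier? Energies are given in electronic energy at ωB97M-V/def2-TZVP//B3LYP-D3(BJ)/def2-SVP in the gas phase and a barrier is counted from the separated molecules, unless something else is named. The calculation finds a 10.9 kcal/mol barrier at ωB97M-V/def2-TZVP//B3LYP-D3(BJ)/def2-SVP in the gas phase, in electronic energy, above the separated molecules. The blind forecast of 16.5 kcal/mol for the barrier in electronic energy above the separated molecules at ωB97M-V/def2-TZVP//B3LYP-D3(BJ)/def2-SVP in the gas phase lies 5.6 kcal/mol over the calculated value.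

What happens if you change the method? Level after level on the same structures (the saddle point and the minima on both sides, from B3LYP-D3(BJ)/def2-SVP), the barrier in electronic energy above the separated molecules in the gas phase reads 3.6 kcal/mol at B3LYP-D3(BJ)/def2-SVP, 2.8 kcal/mol at B3LYP-D3(BJ)/6-31G(d), 10.3 kcal/mol at B3LYP-D3(BJ)/def2-TZVP, 13.1 kcal/mol at ωB97X-D/def2-TZVP and 10.9 kcal/mol at ωB97M-V/def2-TZVP. Take the level of the geometries as your reference. Going from B3LYP-D3(BJ)/def2-SVP to B3LYP-D3(BJ)/6-31G(d)//B3LYP-D3(BJ)/def2-SVP, in electronic energy in the gas phase, moves the barrier, counted from the separated molecules, by 0.8 kcal/mol: the two values count as about the same. What about the other two methods? Going from B3LYP-D3(BJ)/def2-SVP to B3LYP-D3(BJ)/def2-TZVP//B3LYP-D3(BJ)/def2-SVP, in electronic energy in the gas phase, raises the barrier, counted from the separated molecules, by 6.7 kcal/mol. In the same way, going from B3LYP-D3(BJ)/def2-SVP to ωB97X-D/def2-TZVP//B3LYP-D3(BJ)/def2-SVP, in electronic energy in the gas phase, raises the barrier, counted from the separated molecules, by 9.5 kcal/mol.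

Where does the step lead? The path ends with a reaction energy of -47.1 kcal/mol at ωB97M-V/def2-TZVP//B3LYP-D3(BJ)/def2-SVP in the gas phase, in electronic energy, between the minima at the two ends of the path. The geometry level has a reaction energy of -45.7 kcal/mol at B3LYP-D3(BJ)/def2-SVP in the gas phase, in electronic energy, between the minima at the two ends of the path. The two sides show a reaction energy of -54.7 kcal/mol at ωB97M-V/def2-TZVP//B3LYP-D3(BJ)/def2-SVP in the gas phase, in electronic energy, between the separate, relaxed molecules of the two sides. The blind forecast of -44.0 kcal/mol for the reaction energy in electronic energy between the separate, relaxed molecules of the two sides at ωB97M-V/def2-TZVP//B3LYP-D3(BJ)/def2-SVP in the gas phase lies 10.7 kcal/mol over the calculated value.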